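The reactant `C=[CH:8][N:5](N)/[C:4](C)=[N:1]/C` holds an amidine unit: C4 bears a methyl group, is singly bonded to N5 and doubly bonded to N1. N5 carries an amino group and the vinyl carbon C8. N1 carries a methyl group. In the product `C=[CH:8][N:1](C)/[C:4](C)=[N:5]/N` the vinyl group stands on N1, beside that methyl group, and the drawn double bond lies between C4 and N5, which keeps its amino group. Setting the two drawings side by side gives the list of changes. C8-N1 forms. N5-C8 breaks. N5-C4 rises to a double bond. C4-N1 drops to a single bond. The vinyl double bond itself is drawn alike on both sides. The four reacting atoms C8, N5, C4 and N1 form a ring of four atoms at the transition state, with C8 held between the two nitrogen atoms.

From the structures alone, the forecaster pictured C8 as binding two nitrogen atoms at once through a single orbital. It reasoned that the amidine unit would have to take up the bridging group at both of its nitrogen termini. The forecaster concluded that such an arrangement should be costly and that the barrier should be high. The forecaster thought that the amino group would make N5 the better leaving nitrogen and that the methyl group would make N1 a willing acceptor. It reasoned that the step should therefore release some energy and that the saddle point should lean toward the reactant. In such a saddle point the forecaster expected both contacts of C8 to be long, with the forming one expected to be the longer of the two. The forecaster held that the breaking bond would have come further than the forming one.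

How long are the two contacts of C8 in the four-membered ring? The calculation gives 1.68 Å for C8-N1 and 1.71 Å for N5-C8 at the transition state. On the forming bond, the forecast of 2.05 Å for C8-N1 came out 0.37 Å too long. On the breaking bond, the forecast of 1.95 Å for N5-C8 came out 0.24 Å too long.

How far each bond has come calls for a definition: by bond order is meant the Wiberg bond order in the IAO basis, by charge the IAO charge, at B3LYP-D3(BJ)/def2-SVP on the data set's geometries. On that scale the calculation gives C8-N1 with a bond order of 0.66 at the transition state and N5-C8 with a bond order of 0.62. In shares of the whole change, C8-N1 has made 58% of its change in bond order, and N5-C8 has made 45% of its change in bond order. The blind forecast that N5-C8 would be further along than C8-N1 at the transition state stays open: the calculation does not settle it. The two bonds of the amidine backbone appear as N5-C4 with a bond order of 1.35 at the transition state and C4-N1 with a bond order of 1.47. The two nitrogen atoms that hold C8 carry a charge of -0.17 e on N5 and a charge of -0.18 e on N1. For the position of the transition state between the two sides, the two forming and breaking bonds have made 52% of their change in bond order on average, and the saddle point is central.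

The remaining question is the height of the barrier, and for the energies a convention is needed: barriers are counted from the reactant as the data set optimised it on its own; unless something else is named they are given in electronic energy, in the gas phase, at B3LYP-D3/TZVP. The energies are the RGD1 data set's own, at B3LYP-D3/TZVP; the set assigned the saddle point to this reaction with a trained classifier and reports no path followed from it at a DFT level; bond orders and charges are ours, at B3LYP-D3(BJ)/def2-SVP on the data set's geometries. For the shift of the vinyl group the calculation gives a barrier of 52.2 kcal/mol in electronic energy at B3LYP-D3/TZVP in the gas phase (above the reactant as the data set optimised it on its own). Against that value, the blind forecast of 40.0 kcal/mol for the barrier in electronic energy at B3LYP-D3/TZVP in the gas phase (above the reactant as the data set optimised it on its own) came out 12.2 kcal/mol too low. For the two sides, the calculation gives a reaction energy of -2.1 kcal/mol in electronic energy at B3LYP-D3/TZVP in the gas phase (between the molecules of the two sides, each as the data set optimised it on its own). For the back reaction the calculation gives a 54.3 kcal/mol reverse barrier in electronic energy at B3LYP-D3/TZVP in the gas phase (above the product as the data set optimised it on its own).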